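Start with what hangs on the reacting carbons. In the diene `C=C/C=C/C`, written with labels as `C/[CH:5]=[CH:2]/[CH:8]=[CH2:1]`, C5 carries a methyl group, while C1 at the other end is a plain methylene. C2 and C8 are the two inner carbons. In the alkene partner `C=CC(=O)N(C)C`, with labels `CN(C)C(=O)[CH:3]=[CH2:4]`, C3 carries the dimethylamide group and C4 is again a bare methylene end.

The product `C[C@@H:5]1[CH:2]=[CH:8][CH2:1][CH2:4][C@@H:3]1C(=O)N(C)C` tells which ends meet. C1-C4 forms, joining the two methylene ends, and C5-C3 forms, joining the methyl-bearing carbon to the amide-bearing carbon. The methyl group and the amide group therefore stand on neighbouring ring carbons of the product. Within the diene, C1-C8 drops to a single bond, C2-C5 drops to a single bond, and C8-C2 rises to a double bond. In the alkene partner, C4-C3 drops to a single bond. At the saddle point the reacting atoms form a ring of six, with the diene s-cis and the approach endo.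

How high is the climb to that saddle point, and how does the number move when the same geometries are handed to another method? A word on conventions comes next: what follows is electronic energy at B3LYP-D3(BJ)/def2-SVP in the gas phase wherever nothing else is named, with each barrier counted from the separated molecules. For this level, the one that found the geometries, the calculation gives a 9.7 kcal/mol barrier in electronic energy above the separated molecules at B3LYP-D3(BJ)/def2-SVP in the gas phase. The step ends with a reaction energy of -43.8 kcal/mol in electronic energy between the separate, relaxed molecules of the two sides at B3LYP-D3(BJ)/def2-SVP in the gas phase.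

What does the same functional give once its dispersion term is taken away? The calculation then gives a 21.7 kcal/mol barrier in electronic energy above the separated molecules at B3LYP/def2-SVP//B3LYP-D3(BJ)/def2-SVP in the gas phase. Put as a difference, at B3LYP-D3(BJ)/def2-SVP, in electronic energy, the D3(BJ) dispersion term lowers the barrier, counted from the separated molecules, by 11.9 kcal/mol.

Now the functional is changed and the basis set kept. The calculation gives an 8.1 kcal/mol barrier in electronic energy above the separated molecules at PBE0-D3(BJ)/def2-SVP//B3LYP-D3(BJ)/def2-SVP in the gas phase. As for the shift, going from B3LYP-D3(BJ)/def2-SVP to PBE0-D3(BJ)/def2-SVP//B3LYP-D3(BJ)/def2-SVP, in electronic energy in the gas phase, lowers the barrier, counted from the separated molecules, by 1.7 kcal/mol. The reaction energy for that functional comes out as a reaction energy of -53.8 kcal/mol in electronic energy between the separate, relaxed molecules of the two sides at PBE0-D3(BJ)/def2-SVP//B3LYP-D3(BJ)/def2-SVP in the gas phase.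

A third functional follows, still with that basis set, and the calculation gives a 13.7 kcal/mol barrier in electronic energy above the separated molecules at ωB97X-D/def2-SVP//B3LYP-D3(BJ)/def2-SVP in the gas phase. Against the starting level, going from B3LYP-D3(BJ)/def2-SVP to ωB97X-D/def2-SVP//B3LYP-D3(BJ)/def2-SVP, in electronic energy in the gas phase, raises the barrier, counted from the separated molecules, by 3.9 kcal/mol.

What happens when this third functional is given the other basis set? The calculation gives a 17.6 kcal/mol barrier in electronic energy above the separated molecules at ωB97X-D/def2-TZVP//B3LYP-D3(BJ)/def2-SVP in the gas phase. Against the geometry's own level, going from B3LYP-D3(BJ)/def2-SVP to ωB97X-D/def2-TZVP//B3LYP-D3(BJ)/def2-SVP, in electronic energy in the gas phase, raises the barrier, counted from the separated molecules, by 7.8 kcal/mol.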